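The forecaster thought at once of a cycloaddition with no intermediate, and it reasoned that the two new bonds need not move alike. I keep that in mind and look at the structures myself.

I start with names: partner A is `C[C:6]#[N+:5][O-:3]`, which bears O3, N5 and C6, and partner B is `CO[C:9]1=[CH:7]CCC1=O`, which bears C7 and C9. The whole change is `C[C:6]#[N+:5][O-:3].CO[C:9]1=[CH:7]CCC1=O>>CO[C@@:9]12C(=O)CC[C@@H:7]1[O:3][N:5]=[C:6]2C`. C6 is the carbon of the linear unit and carries a methyl group. O3 is the terminal oxygen with the formal negative charge. In the ring of partner B, C9 bears the methoxy group and sits next to the ketone carbon. C7 is a methine. C6-C9 forms. O3-C7 forms. That closes a new ring of five atoms, fused to the cyclopentanone.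

Now the forecaster's line of thought. The forecaster reasoned that C6 is the electrophilic end of its molecule and tends to bond early. It therefore expected C6-C9 to be the shorter of the two contacts at the saddle point. The forecaster argued that C9 becomes a quaternary carbon, so this bond should stay somewhat stretched compared with an unencumbered case. The contact from O3 to C7 was expected to be longer still.

On the barrier, the forecaster reasoned that a closure of two bonds between two molecules costs much entropy even when counted from the complex. It thought that the methoxy group would add cost at C9 and would partly offset the help of the enone. On the look of the saddle point, the forecaster assumed a strongly exergonic reaction. It concluded that the transition state would be central.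

Now I go to the calculation, geometry before anything else. The optimised saddle point has a C6-C9 distance of 2.16 Å at the transition state. Against that value, the forecast of 2.20 Å for C6-C9 was 0.04 Å too long, which counts as a hit. I commit to that and move to the oxygen end. There I find an O3-C7 distance of 2.14 Å. The forecast of 2.45 Å for O3-C7 was 0.31 Å too long.

Next question: what shape does the path have? The path answers: along the path the bonds change in one stage.

How far have the bonds come? A definition is needed here: by bond order is meant the Wiberg bond order in the IAO basis, by charge the IAO charge, at B3LYP-D3(BJ)/def2-SVP. With that settled, C6-C9 has covered 32% of the way to its product bond order at the transition state, and O3-C7 has covered 33% of the way to its product bond order. On the place of the saddle point along the way: the blind forecast that the transition state would be central does not hold: this is an early transition state.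

What does it cost to reach this geometry? I fix the convention for energies: what follows is free energy (harmonic, 1 atm) at ωB97M-V/def2-TZVP on geometries from B3LYP-D3(BJ)/def2-SVP in the gas phase wherever nothing else is named, with each barrier counted from the complex of the two partners. I split the electronic part into its terms, and the 26.1 kcal/mol of electronic energy to distort partner A, the 7.1 kcal/mol of electronic energy to distort partner B and the electronic interaction energy of -23.6 kcal/mol between them add up to the barrier of 9.6 kcal/mol in electronic energy above the separated molecules at B3LYP-D3(BJ)/def2-SVP in the gas phase. The other end of the path matters too. The calculation finds a -26.3 kcal/mol reaction energy in free energy (harmonic, 1 atm) between the minima at the two ends of the path at ωB97M-V/def2-TZVP//B3LYP-D3(BJ)/def2-SVP in the gas phase.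

One number remains, the height of the climb. The saddle point stands at a 24.6 kcal/mol barrier in free energy (harmonic, 1 atm) above the complex of the two partners at ωB97M-V/def2-TZVP//B3LYP-D3(BJ)/def2-SVP in the gas phase. As for the height, the blind forecast of 23.0 kcal/mol for the barrier in free energy (harmonic, 1 atm) above the complex of the two partners at ωB97M-V/def2-TZVP//B3LYP-D3(BJ)/def2-SVP in the gas phase was 1.6 kcal/mol too low, which counts as a hit.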